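What can be trusted before any calculation is the drawing, so start there. In `CC[N+:3](=[CH2:1])[O-:4]` the carbon C1 is a bare methylene end, double-bonded to N3. The same N3 bears the ethyl group and the oxygen O4. In `N#C/[CH:5]=[CH:7]\C#N` the alkene carbons C5 and C7 each carry one hydrogen and one cyano group, and the two cyano groups stand cis across the double bond. C5 and C7 are alike as drawn. No question arises over which of them meets C1.

What has to change? The reaction as drawn is `CC[N+:3](=[CH2:1])[O-:4].N#C/[CH:5]=[CH:7]\C#N>>CC[N:3]1[CH2:1][C@H:5](C#N)[C@H:7](C#N)[O:4]1`. C1-C5 forms, and O4-C7 forms. C1-N3 drops to a single bond, and C5-C7 drops to a single bond. The product `CC[N:3]1[CH2:1][C@H:5](C#N)[C@H:7](C#N)[O:4]1` is a ring of five atoms, running N3, C1, C5, C7 and O4, with the ethyl group still on N3 and a cyano group on each of C5 and C7.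

Where, then, is the fork? It is not in the bonds: both paths make the same two bonds and reach the same drawn product. The paths go by the names exo and endo, with the cyano group as the reference group. In each of them the reacting atoms form a ring of five atoms at the transition state.

What might the names mean for the energy? The forecaster reasoned that orbital overlap between the dipole and the cyano groups would be weak. It thought that the endo arrangement would gain little electronically from that overlap. The forecaster argued that endo would bring both cyano groups into contact with the ethyl group on N3. It reasoned that the cyano lone pairs would also repel the region around O4. The forecaster thought that having both cyano groups on one side would add to these contacts, and that the exo approach would avoid them. The forecaster expected that the exo path would have the lower barrier and guessed a size for the gap.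

Before any energy enters, its terms need fixing: unless the sentence names something else, read every energy as electronic energy at ωB97M-V/def2-TZVP on geometries from B3LYP-D3(BJ)/def2-SVP in the gas phase and every barrier as measured from the separated molecules. Take the order of the two barriers. The blind forecast that the exo path would have the lower barrier does not hold: the barrier in electronic energy above the separated molecules at ωB97M-V/def2-TZVP//B3LYP-D3(BJ)/def2-SVP in the gas phase on the exo path, 7.5 kcal/mol, is higher than that on the endo path, 4.7 kcal/mol. The size of the gap comes next. The blind forecast of 2.0 kcal/mol for the gap by which the exo path would lie below the other, both barriers taken in electronic energy above the separated molecules at ωB97M-V/def2-TZVP//B3LYP-D3(BJ)/def2-SVP in the gas phase, came out 4.8 kcal/mol too large.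

On the fork itself, the endo path is favoured over the exo path, of the paths computed. In figures, the barrier in electronic energy above the separated molecules at ωB97M-V/def2-TZVP//B3LYP-D3(BJ)/def2-SVP in the gas phase of the endo path lies 2.8 kcal/mol below that of the exo path.

Do the two paths differ in where they end? Both share one drawn product, and the energy has to be checked all the same. The reaction energy in electronic energy between the separate, relaxed molecules of the two sides at ωB97M-V/def2-TZVP//B3LYP-D3(BJ)/def2-SVP in the gas phase on the exo path, -30.4 kcal/mol, and that on the endo path, -30.4 kcal/mol, are about the same.

Then the transition states have to be examined. For these, one more convention is needed: bond orders are Wiberg bond orders in the IAO basis and charges are IAO charges, at B3LYP-D3(BJ)/def2-SVP. Where on its path does each saddle point stand? The transition state is central in both paths. And what of the two new bonds and the atoms that carry them? The two paths are about the same in the C1-C5 distance, the O4-C7 distance, the charge on C1, the charge on O4, the charge on C5 and the charge on C7, all at the transition state.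

One more check remains: what do the barriers come to at the level that supplied the geometries? The barrier in electronic energy above the separated molecules at B3LYP-D3(BJ)/def2-SVP in the gas phase on the endo path, 0.4 kcal/mol, is lower than that on the exo path, 3.6 kcal/mol.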